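Start with the groups that you can see on the reacting atoms of `C/[N+:3]([CH2-:7])=[CH:9]\C` and `C[C:6](C)=[CH:8]OC(F)(F)F`. In the first molecule, N3 carries a methyl group and stands between two carbon ends: C7 is a bare methylene end, while C9 bears one hydrogen and a methyl group. In the second molecule, C6 carries two methyl groups, and C8 carries one hydrogen and the trifluoromethoxy group.

Which end can bond to which carbon? You can pair them in two ways. Path 2 shows one pairing: `C/[N+:3]([CH2-:7])=[CH:9]\C.C[C:6](C)=[CH:8]OC(F)(F)F>>C[N:3]1[CH2:7][C@@H:8](OC(F)(F)F)[C:6](C)(C)[C@@H:9]1C`. Here C9-C6 and C7-C8 form, C9-N3 drops to a single bond, and C6-C8 drops to a single bond. The new ring holds five atoms, with N3 among them. Path 2 has an exo transition state and ends at `C[C@@H:9]1[N:3](C)[CH2:7][C@@H:8](OC(F)(F)F)[C:6]1(C)C`. Path 3 takes the other pairing, where C9-C8 and C7-C6 form. Its transition state is endo, and it ends at `C[C@@H]1[C@H](OC(F)(F)F)C(C)(C)CN1C`. Path 4 forms those same two bonds through an exo transition state and ends at `C[C@@H]1[C@@H](OC(F)(F)F)C(C)(C)CN1C`. Path 1 forms the bonds of path 2 through an endo transition state and ends at `C[C@@H]1N(C)C[C@H](OC(F)(F)F)C1(C)C`.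

What could you guess from the drawings alone? The forecaster reasoned that the choice would turn on which end of the dipole joins the gem-dimethyl carbon C6. The forecaster judged that bonding C9 to C6 would join two substituted carbons and lift the barriers of paths 1 and 2. The forecaster thought that C7 should be the more nucleophilic end of the dipole and mistook C6 for the more electrophilic end of the alkene, though the oxygen on C8, a weak π donor, tends to make C6 the nucleophilic end. The forecaster argued that the trifluoromethoxy group should cost energy in an endo arrangement. The forecaster expected that the exo path would have the lower barrier in each pair. The forecaster expected that path 4 would have the lowest barrier, with path 3, path 2 and path 1 above it in that order.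

What follows is electronic energy at ωB97M-V/def2-TZVP on geometries from B3LYP-D3(BJ)/def2-SVP in the gas phase, with each barrier counted from the separated molecules, wherever nothing else is named. On the ordering of the four paths: the blind forecast that the barriers would rise in the order path 4, path 3, path 2 and path 1 stays open: the calculation does not settle it: in rising order of the barrier in electronic energy above the separated molecules at ωB97M-V/def2-TZVP//B3LYP-D3(BJ)/def2-SVP in the gas phase: path 3, -2.1 kcal/mol, and path 4, -1.4 kcal/mol, and path 1, -1.3 kcal/mol, and path 2, -1.3 kcal/mol, about the same.

Now hold path 3 against path 4, two paths with one bond pattern: the barrier in electronic energy above the separated molecules at ωB97M-V/def2-TZVP//B3LYP-D3(BJ)/def2-SVP in the gas phase of path 4 and that of path 3 lie 0.7 kcal/mol apart, which counts as about the same. Path 3 and path 4 lie too close to name a winner. Next, set path 3 against the two paths with the other bond pattern. The barrier in electronic energy above the separated molecules at ωB97M-V/def2-TZVP//B3LYP-D3(BJ)/def2-SVP in the gas phase of path 2 and that of path 3 lie 0.8 kcal/mol apart, which counts as about the same. The barrier in electronic energy above the separated molecules at ωB97M-V/def2-TZVP//B3LYP-D3(BJ)/def2-SVP in the gas phase of path 1 and that of path 3 lie 0.8 kcal/mol apart, which counts as about the same. Over all four, the calculation shows a range of 0.8 kcal/mol between the lowest and the highest value of the barrier in electronic energy above the separated molecules at ωB97M-V/def2-TZVP//B3LYP-D3(BJ)/def2-SVP in the gas phase in the series.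

What do the transition states look like? The charges are IAO charges and the bond orders are of Wiberg's kind, in the IAO basis, at B3LYP-D3(BJ)/def2-SVP. The transition state is early in all four paths. Begin with path 2, the reaction drawn above: the two forming bonds have made 22% of their change in bond order on average at the transition state of path 2, and C7-C8 and C9-C6 are about equally far along at the transition state of path 2. Its saddle point has a synchronicity of 0.98 at the transition state of path 2. Path 3 swaps the partners of the two ends: the two forming bonds have made 21% of their change in bond order on average at the transition state of path 3, and at the transition state of path 3, C7-C6 and C9-C8 are about equally far along. Its saddle point has a synchronicity of 0.96 at the transition state of path 3. Now take the exo partner of path 3: the two forming bonds have made 19% of their change in bond order on average at the transition state of path 4, and at the transition state of path 4, C7-C6 and C9-C8 are about equally far along. Its saddle point has a synchronicity of 0.96 at the transition state of path 4. That leaves path 1, the endo partner of path 2: the two forming bonds have made 22% of their change in bond order on average at the transition state of path 1, and at the transition state of path 1, C7-C8 and C9-C6 are about equally far along. Its saddle point has a synchronicity of 0.94 at the transition state of path 1.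

How is charge spread over the two dipole ends? Path 2 has a charge of -0.31 e on C7 at the transition state of path 2 and a charge of -0.14 e on C9. Path 3 has a charge of -0.32 e on C7 at the transition state of path 3 and a charge of -0.11 e on C9.

And the finished rings? In rising order of the reaction energy in electronic energy between the separate, relaxed molecules of the two sides at ωB97M-V/def2-TZVP//B3LYP-D3(BJ)/def2-SVP in the gas phase: path 4, -78.2 kcal/mol, and path 2, -77.5 kcal/mol, and path 3, -77.5 kcal/mol, and path 1, -77.2 kcal/mol, about the same.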